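In `C=C[C:1]#[N+:7][O-:9].C[C:3](C(F)(F)F)=[O:5]>>C=C[C:1]1=[N:7][O:9][C@:3](C)(C(F)(F)F)[O:5]1` the bonds to be made are C1-O5 and O9-C3; no bond is broken outright, and the bonds whose drawn order changes are C1-N7 and O5-C3. As drawn, from left to right, this step is a 1,3-dipolar cycloaddition of a nitrile oxide to a carbonyl group. The nitrile oxide is a chain of three reacting atoms, C1, N7 and O9, with a triple bond between C1 and N7 and a single bond from N7 to O9. As drawn, N7 carries a formal positive charge and O9 a formal negative charge. C1 bears a vinyl group, whose two carbons carry no label. The partner molecule is trifluoroacetone. Its carbonyl carbon C3 bears a methyl group and a trifluoromethyl group, and its carbonyl oxygen O5 is joined to C3 by a double bond. The two ends of the nitrile oxide, C1 and O9, are the atoms that take up the carbonyl group: C1 meets O5, and O9 meets C3. At the saddle point the reacting atoms C1, N7, O9, C3 and O5 form a ring of five atoms. The product holds a new five-membered ring, closed by the C1-O5 and O9-C3 bonds, in which C1-N7 is a double bond and O5-C3 a single bond. C1 keeps its vinyl group, the formal charges are gone, and C3 now bears four single bonds, to O5, O9, the methyl group and the trifluoromethyl group, as a stereocentre drawn in one configuration. Counted from the separated molecules: electronic energies, gas phase, geometries from B3LYP-D3(BJ)/def2-SVP throughout. This step's barrier reads 5.2 kcal/mol at B3LYP-D3(BJ)/def2-SVP and 8.8 kcal/mol at B3LYP-D3(BJ)/def2-TZVP, a move by +3.6 kcal/mol. The 47 steps of its class computed alike show +2.7 kcal/mol in the median for that change, eight of ten between +1.5 kcal/mol and +3.6 kcal/mol: this step lies at the upper edge of that span. A next step of this class computed alike: its barrier at B3LYP-D3(BJ)/def2-SVP plus the class's median, give or take 1.2 kcal/mol, is what to expect at B3LYP-D3(BJ)/def2-TZVP: it held in eight of ten or more of these steps. For this step the sum is 7.9 kcal/mol and the barrier at B3LYP-D3(BJ)/def2-TZVP 8.8 kcal/mol: 0.9 kcal/mol apart, within the allowance; taken as it is, the barrier at B3LYP-D3(BJ)/def2-SVP misses that at B3LYP-D3(BJ)/def2-TZVP by 3.6 kcal/mol; this step is itself among the 47 steps counted.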